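Look at which groups sit on the reacting atoms in this reaction: `C[SiH:9](C)[C:8](c1cccc([N+](=O)[O-])c1)=[O:2]>>C[SiH:9](C)[O:2][C:8]c1cccc([N+](=O)[O-])c1`. The step drawn here, read from left to right, is a 1,2-shift of silicon from carbon to oxygen in an acylsilane. What does C8 carry on the left? You find three partners: O2 through a double bond, Si9 through a single bond, and a carbon of a benzene ring. And Si9? Besides C8 it holds two methyl groups and one hydrogen. The ring bears a nitro group meta to C8, drawn with a formal plus charge on its nitrogen and a formal minus charge on one of its oxygens. O2 is a carbonyl oxygen, bonded to C8 alone. Now turn to the right side. Which bonds change? Si9-O2 forms, Si9-C8 breaks, and C8-O2 drops to a single bond. What is the product, then? O2 bridges Si9 and C8, and C8 has two bonds, one to O2 and one to the ring, with no formal charge: a siloxycarbene. No structure was relaxed in a solvent model: each such model acts on the gas-phase geometries as they are; every barrier here is an electronic energy at B3LYP-D3(BJ)/def2-SVP; the zero of every barrier is the reactant at its lowest located minimum. This step's barrier is 37.3 kcal/mol in the gas phase and 38.3 kcal/mol in a conductor-like polarizable continuum model of acetonitrile: the change of medium shifts the barrier by +1.0 kcal/mol. Taking the 105 counted steps of the class together, the same change of medium shifts the barrier by +1.0 kcal/mol in the median, and by +0.2 kcal/mol to +1.7 kcal/mol in eight of ten; this step, itself counted, lies within that span. Turning to a further step of this class, to get the barrier in the conductor-like model of acetonitrile, add 1.0 kcal/mol to the one in the gas phase; the margin that goes with the estimate is 0.8 kcal/mol (so far does the span reach from its median); that margin is on the change of medium alone; at 0.8 kcal/mol the margin is over half of the median's 1.0 kcal/mol: the rule says which way the barrier shifts rather than how far. For the step at hand, 37.3 kcal/mol plus 1.0 kcal/mol gives 38.3 kcal/mol, the very value computed in the conductor-like model of acetonitrile, to the tenth; the barrier in the gas phase, left as it is, lies 1.0 kcal/mol from the value computed in the conductor-like model of acetonitrile. On the same geometries the more reliable ωB97M-V/def2-TZVP gives this step a gas-phase barrier of 30.3 kcal/mol.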